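Bonds to make and break, on the reaction as drawn: `COC(=O)c1ccc([C:9]#[N+:4][N-:8][C:3](OC)=[CH2:2])cc1>>COC(=O)c1ccc([C:9]2=[N:4][N:8]=[C:3](OC)[CH2:2]2)cc1`. One bond forms, C9-C2, and it closes a five-membered ring of C9, N4, N8, C3 and C2. Nothing breaks outright in the drawing. C3-C2 drops to a single bond. N8-C3 rises to a double bond. C9-N4 drops from a triple to a double bond. On the left, C9 carries the benzene ring with the methyl ester across from it, N4 bears the formal plus charge, N8 bears the formal minus charge, and C3 holds the methoxy group and the methylene end C2. The product on the right has no formal charges.

The step drawn here, read from left to right, is a 1,5-electrocyclisation of an N-vinyl nitrile imine.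

The saddle point and the minima on both sides were optimised at B3LYP-D3(BJ)/def2-SVP, and every other level in these notes is a single point on those structures. How high does the saddle point for closing C9-C2 stand above the reactant? What number does each of the other levels put on that saddle point? How far does each number sit from the one at the geometry's own level? And what reaction energy does each level give?

The level is B3LYP-D3(BJ)/def2-SVP in the gas phase, the energies are given in electronic energy and a barrier is counted from the reactant at its lowest located minimum, unless something else is named. As the reference, the geometry's own level gives a barrier of 16.2 kcal/mol in electronic energy above the reactant at its lowest located minimum at B3LYP-D3(BJ)/def2-SVP in the gas phase. The first single point gives a barrier of 16.5 kcal/mol in electronic energy above the reactant at its lowest located minimum at M06-2X/6-311+G(d,p)//B3LYP-D3(BJ)/def2-SVP in the gas phase. The second brings a barrier of 15.5 kcal/mol in electronic energy above the reactant at its lowest located minimum at PBE0-D3(BJ)/def2-TZVP//B3LYP-D3(BJ)/def2-SVP in the gas phase. The third delivers a barrier of 13.0 kcal/mol in electronic energy above the reactant at its lowest located minimum at ωB97M-V/def2-TZVP//B3LYP-D3(BJ)/def2-SVP in the gas phase. The fourth yields a barrier of 15.1 kcal/mol in electronic energy above the reactant at its lowest located minimum at ωB97X-D/def2-TZVP//B3LYP-D3(BJ)/def2-SVP in the gas phase.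

Now the reaction energies, for the step from the open chain to the ring, in the same order of levels. The reference entry is a -43.4 kcal/mol reaction energy in electronic energy between the reactant and the product, each at its lowest located minimum at B3LYP-D3(BJ)/def2-SVP in the gas phase. The first single point has a -51.0 kcal/mol reaction energy in electronic energy between the reactant and the product, each at its lowest located minimum at M06-2X/6-311+G(d,p)//B3LYP-D3(BJ)/def2-SVP in the gas phase. The second arrives at a -49.3 kcal/mol reaction energy in electronic energy between the reactant and the product, each at its lowest located minimum at PBE0-D3(BJ)/def2-TZVP//B3LYP-D3(BJ)/def2-SVP in the gas phase. The third comes out with a -55.4 kcal/mol reaction energy in electronic energy between the reactant and the product, each at its lowest located minimum at ωB97M-V/def2-TZVP//B3LYP-D3(BJ)/def2-SVP in the gas phase. The fourth ends at a -52.3 kcal/mol reaction energy in electronic energy between the reactant and the product, each at its lowest located minimum at ωB97X-D/def2-TZVP//B3LYP-D3(BJ)/def2-SVP in the gas phase.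

Then the shifts in the barrier, each against the geometry's own level, in the order used above. To begin, going from B3LYP-D3(BJ)/def2-SVP to M06-2X/6-311+G(d,p)//B3LYP-D3(BJ)/def2-SVP, in electronic energy in the gas phase, moves the barrier, counted from the reactant at its lowest located minimum, by 0.3 kcal/mol: the two values count as about the same. Next, going from B3LYP-D3(BJ)/def2-SVP to PBE0-D3(BJ)/def2-TZVP//B3LYP-D3(BJ)/def2-SVP, in electronic energy in the gas phase, moves the barrier, counted from the reactant at its lowest located minimum, by 0.7 kcal/mol: the two values count as about the same. Then going from B3LYP-D3(BJ)/def2-SVP to ωB97M-V/def2-TZVP//B3LYP-D3(BJ)/def2-SVP, in electronic energy in the gas phase, lowers the barrier, counted from the reactant at its lowest located minimum, by 3.2 kcal/mol. Finally, going from B3LYP-D3(BJ)/def2-SVP to ωB97X-D/def2-TZVP//B3LYP-D3(BJ)/def2-SVP, in electronic energy in the gas phase, lowers the barrier, counted from the reactant at its lowest located minimum, by 1.1 kcal/mol.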